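I start with what is drawn. In `CC(C)(C)C=[C:3]=[O:5]`, O5 sits on C3, and the carbon next to C3 bears a tert-butyl group. In `C[C:4](F)=[C:9]=O`, C4 carries a methyl group and a fluorine, and C9 sits between C4 and its oxygen. Two bonds must form: C4-C3 and C9-O5. C4-C9 drops to a single bond. C3-O5 drops to a single bond. The product `CC(C)(C)/C=C1\OC(=O)[C@@]1(C)F` holds a four-membered ring.

As drawn, from left to right, this step is a [2+2] cycloaddition of two ketenes to a 4-alkylidene beta-lactone (the diketene type).

Now the height of the climb. The forecaster reasoned that the tert-butyl group would push the barrier up. It reasoned that fluorine on C4 should lower the nucleophilicity of that carbon and raise the barrier further. The forecaster thought the fluorine lone pairs would give some of that back at C9.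

Next, the energy of the whole step. The forecaster expected two cumulated double bonds to give way to two new single bonds, an alkene and a lactone carbonyl. The forecaster thought this exchange would release energy. It reasoned that the four-membered ring and the quaternary carbon would take a share back. It judged that the step should end clearly downhill but not strongly so.

Now I need energies. Unless something else is named, an energy here is an electronic energy at ωB97M-V/def2-TZVP on geometries from B3LYP-D3(BJ)/def2-SVP in the gas phase, and a barrier is counted from the separated molecules. I begin with the bare electronic energy. The saddle point carries a barrier in electronic energy above the separated molecules at ωB97M-V/def2-TZVP//B3LYP-D3(BJ)/def2-SVP in the gas phase that comes to 14.4 kcal/mol. On the height of the climb: the blind forecast of 27.0 kcal/mol for the barrier in electronic energy above the separated molecules at ωB97M-V/def2-TZVP//B3LYP-D3(BJ)/def2-SVP in the gas phase lies 12.6 kcal/mol over the calculated value. For the step as a whole, the calculation returns a reaction energy of -41.3 kcal/mol in electronic energy between the separate, relaxed molecules of the two sides at ωB97M-V/def2-TZVP//B3LYP-D3(BJ)/def2-SVP in the gas phase. The blind forecast of -17.0 kcal/mol for the reaction energy in electronic energy between the separate, relaxed molecules of the two sides at ωB97M-V/def2-TZVP//B3LYP-D3(BJ)/def2-SVP in the gas phase lies 24.3 kcal/mol over the calculated value.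

That settles the bare picture. I move on to the other kinds of energy, one at a time. Zero-point energy is the vibrational energy that a molecule keeps even in its lowest state. With that term included, I have a barrier in electronic energy with zero-point energy above the separated molecules at ωB97M-V/def2-TZVP//B3LYP-D3(BJ)/def2-SVP in the gas phase that comes to 15.4 kcal/mol. Enthalpy is my next stop. Here the saddle point carries a barrier in enthalpy above the separated molecules at ωB97M-V/def2-TZVP//B3LYP-D3(BJ)/def2-SVP in the gas phase that comes to 14.9 kcal/mol. The harmonic treatment yields a barrier in free energy (harmonic, 1 atm) above the separated molecules at ωB97M-V/def2-TZVP//B3LYP-D3(BJ)/def2-SVP in the gas phase that comes to 28.0 kcal/mol. The low modes are the next choice. Treating them after Grimme leaves a barrier in free energy (low modes after Grimme, 1 atm) above the separated molecules at ωB97M-V/def2-TZVP//B3LYP-D3(BJ)/def2-SVP in the gas phase that comes to 28.8 kcal/mol. The standard state is my final choice. I switch it and land on a barrier in free energy (low modes after Grimme, 1 M) above the separated molecules at ωB97M-V/def2-TZVP//B3LYP-D3(BJ)/def2-SVP in the gas phase that comes to 26.9 kcal/mol. The harmonic counterpart in that state is a barrier in free energy (harmonic, 1 M) above the separated molecules at ωB97M-V/def2-TZVP//B3LYP-D3(BJ)/def2-SVP in the gas phase that comes to 26.1 kcal/mol.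

One question remains: where does the count begin? I take a second zero. From it I read a barrier in electronic energy above the complex of the two partners at ωB97M-V/def2-TZVP//B3LYP-D3(BJ)/def2-SVP in the gas phase that comes to 18.1 kcal/mol. With the free energy I used last for the low modes, the same start yields a barrier in free energy (low modes after Grimme, 1 M) above the complex of the two partners at ωB97M-V/def2-TZVP//B3LYP-D3(BJ)/def2-SVP in the gas phase that comes to 20.2 kcal/mol.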